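Groups first, read off the drawing: `COc1cccc([Se:1]C)c1.C[C:2](=[O:4])[O:5][OH:7]>>COc1cccc([Se@:1](C)=[O:7])c1.C[C:2]([OH:4])=[O:5]`. Partner A is `COc1cccc([Se:1]C)c1`, which bears Se1, and partner B is `C[C:2](=[O:4])[O:5][OH:7]`, which bears C2, O4, O5, O7 and H7. Se1 carries a methyl group and a benzene ring, and that ring also bears a methoxy group. On the other side, O7 is the terminal oxygen of the peroxide unit: it holds H7 and is bonded to O5, and O5 sits on C2, which also carries the carbonyl oxygen O4 and a methyl group.

As drawn, from left to right, this step is an oxidation of a selenide to the selenoxide by a peracid.

Comparing the two sides: Se1-O7 forms and H7-O4 forms, while O7-O5 breaks and O7-H7 breaks. That makes two bonds formed and two broken. C2-O4 drops to a single bond and O5-C2 rises to a double bond. H7 ends up on O4, O7 ends up on selenium, and O5 stays on C2.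

For everything below, by bond order is meant the Wiberg bond order in the IAO basis, by charge the IAO charge, at B3LYP-D3(BJ)/def2-SVP. Now the open questions. Does the oxygen transfer to Se1 carry H7 along in the same motion? Is there an intermediate on the way? How far has each of the four bonds moved at the saddle point, and which partner gives electrons?

Along the path the bonds change in one stage. The optimised saddle point has Se1-O7 at 2.35 Å and H7-O4 at 1.79 Å and O7-H7 at 0.99 Å and O7-O5 at 1.76 Å at the transition state. For comparison, the reactant side has O7-O5 at 1.43 Å at the reactant end of the path and O7-H7 at 0.99 Å.

Now the progress of each bond. On the heavy-atom side, Se1-O7 has covered 31% of the way to its product bond order at the transition state, and O7-O5 has covered 41% of the way to its product bond order. For the hydrogen, H7-O4 has covered 14% of the way to its product bond order, and O7-H7 has covered -2% of the way to its product bond order. As for the sequence, along the path O7-H7 lags behind O7-O5, and along the path O7-H7 lags behind Se1-O7. For the two bonds at H7, along the path H7-O4 and O7-H7 change together. Where does that put the saddle point? The four forming and breaking bonds have made 21% of their change in bond order on average at the transition state, and the saddle point is early.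

Now the electrons. Which way does charge flow between the partners? Partner A has given up 0.37 e of charge at the transition state, and partner B has taken up 0.37 e of charge at the transition state. Se1 carries a charge of 0.19 e on Se1 at the reactant end of the path and a charge of 0.44 e on Se1 at the transition state. On partner B, O5 has a charge of -0.18 e on O5 at the reactant end of the path and a charge of -0.30 e on O5 at the transition state.

How high is the barrier? Unless something else is named, barriers are counted from the complex of the two partners and given in electronic energy, in the gas phase, at ωB97M-V/def2-TZVP//B3LYP-D3(BJ)/def2-SVP. For this step the calculation gives a barrier of 18.0 kcal/mol in electronic energy above the complex of the two partners at ωB97M-V/def2-TZVP//B3LYP-D3(BJ)/def2-SVP in the gas phase. And where does the step end? It ends with a reaction energy that comes to -42.4 kcal/mol in electronic energy between the minima at the two ends of the path at ωB97M-V/def2-TZVP//B3LYP-D3(BJ)/def2-SVP in the gas phase.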